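We begin at the whiteboard with what the forecaster could see: the two structures, the bonds that change, the level and the medium. It could see no energy, no distance and no bond order from the calculation. So let us draw what it had in front of it: `C=CC[N+:2](=[CH2:4])[O-:7].CC(=O)[C:8](C)=[CH2:1]>>C=CC[N:2]1[CH2:4][CH2:1][C@:8](C)(C(C)=O)[O:7]1`. As drawn, from left to right, this step is a 1,3-dipolar cycloaddition of a nitrone to an alkene. Partner A is `C=CC[N+:2](=[CH2:4])[O-:7]`, which bears N2, C4 and O7, and partner B is `[CH2:1]=[C:8](C)C(C)=O`, which bears C1 and C8.

Let us read the drawing slowly. In partner A, N2 carries a formal positive charge and an allyl group, with a double bond to the methylene carbon C4 and a single bond to O7, which carries a formal negative charge. In partner B, the terminal carbon C1 has a double bond to C8, and C8 bears a methyl group and an acetyl group. Two bonds form, C4-C1 and O7-C8. C4-N2 drops to a single bond, and C1-C8 drops to a single bond. A ring of five atoms closes, running through N2, C4, C1, C8 and O7.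

From these structures the forecaster mistakenly reasoned that C4 would be the nucleophilic end of partner A, though in a nitrone that end is the oxygen. It reasoned that conjugation with the ketone would make C1 the electrophilic site of partner B. C4-C1 should then lead at the saddle point. The forecaster expected O7-C8 to lag because, by the same mistake, it took oxygen for the less nucleophilic terminus, and because the methyl and acetyl groups on C8 should get in the way. It thought that building a quaternary centre at C8 should raise the barrier somewhat. The forecaster assumed an early saddle point with both forming bonds still long. The forecaster guessed a figure for the barrier and a distance for each forming bond.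

Now we turn to the calculation. Before we write any energy on the board, we fix the convention: unless something else is named, an energy here is an electronic energy at ωB97M-V/def2-TZVP on geometries from B3LYP-D3(BJ)/def2-SVP in the gas phase and a barrier is counted from the separated molecules. How high is the climb? The calculation gives a barrier of 5.6 kcal/mol in electronic energy above the separated molecules at ωB97M-V/def2-TZVP//B3LYP-D3(BJ)/def2-SVP in the gas phase. The blind forecast of 15.0 kcal/mol for the barrier in electronic energy above the separated molecules at ωB97M-V/def2-TZVP//B3LYP-D3(BJ)/def2-SVP in the gas phase proved 9.4 kcal/mol too high. Across the whole step we get a reaction energy of -36.9 kcal/mol in electronic energy between the separate, relaxed molecules of the two sides at ωB97M-V/def2-TZVP//B3LYP-D3(BJ)/def2-SVP in the gas phase.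

What does it cost to bring the partners into the geometry of the saddle point? Partner A pays an electronic distortion energy of partner A of 13.0 kcal/mol at B3LYP-D3(BJ)/def2-SVP in the gas phase. Partner B pays an electronic distortion energy of partner B of 8.8 kcal/mol at B3LYP-D3(BJ)/def2-SVP in the gas phase. Next to these costs stands an electronic interaction energy of -23.4 kcal/mol between the two distorted partners at the transition state at B3LYP-D3(BJ)/def2-SVP in the gas phase. On the frontier orbitals, the gap from the HOMO of partner B to the LUMO of partner A at B3LYP-D3(BJ)/def2-SVP, 6.2 eV, is larger than the gap from the HOMO of partner A to the LUMO of partner B at B3LYP-D3(BJ)/def2-SVP, 4.6 eV.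

Let us look at the saddle point itself, which has a single imaginary frequency of 387i cm-1. It is endo, with the acetyl carbonyl group s-cis to the C1-C8 double bond and the reacting atoms in a ring of five. The path has a single stage. C4-C1 makes up 84% of the stretching of the two forming bonds in the imaginary mode, and O7-C8 makes up 16% of the stretching of the two forming bonds in the imaginary mode.

Now the distances. The optimised structure has C4-C1 measuring 2.06 Å at the transition state. The forecast of 2.18 Å for C4-C1 proved 0.12 Å too long, which counts as a hit. For the carbon-oxygen bond we find O7-C8 measuring 2.30 Å. The forecast of 2.45 Å for O7-C8 proved 0.15 Å too long, which counts as a hit. For comparison, the path ends with C4-C1 measuring 1.54 Å at the product end of the path and O7-C8 measuring 1.46 Å.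

How far have the bonds come? The charges are IAO charges and the bond orders are of Wiberg's kind, in the IAO basis, at B3LYP-D3(BJ)/def2-SVP. The saddle point shows C4-C1 with a bond order of 0.46 at the transition state and O7-C8 with a bond order of 0.23. Among the bonds already present in the partners we read C4-N2 with a bond order of 1.33, C1-C8 with a bond order of 1.45 and N2-O7 with a bond order of 1.26. C4-C1 is further along than O7-C8 at the transition state. As for the sequence along the path, along the path C4-C1 changes before O7-C8. C4-C1 stands at 46% of its change in bond order at the transition state, and O7-C8 stands at 24% of its change in bond order. The two forming bonds have a synchronicity of 0.69 at the transition state. On average the two forming bonds stand at 35% of their change in bond order at the transition state. The blind forecast that the transition state would be early holds: the transition state is early.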